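Hydrogen peroxide meets an amino-substituted imine in the reaction `[H]/N=[C:1](/C)[C:7](=C)N.O[OH:2]>>[H]/N=[C:1](/C)[O:2]O.C=[CH:7]N`. How high is the barrier, and which of the two forming bonds, C7-H2 or C1-O2, is further along at the transition state? The answer is wanted in the following convention. Bond orders (Wiberg, IAO basis) and IAO charges are ours, at B3LYP-D3(BJ)/def2-SVP on the geometries of the RGD1 data set. The saddle point and the energies are that set's own: electronic energies at B3LYP-D3/TZVP in the gas phase, each side as the set optimised it, each molecule on its own. The set assigned the saddle point to this reaction with a trained classifier, and it reports no path followed from it at a DFT level.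

Which bonds change? In the reactant `[H]/N=[C:1](/C)[C:7](=C)N`, the imine carbon C1 is bonded to C7, the vinyl carbon that bears the amino group. In `O[OH:2]`, O2 bears H2. In the products, O2 sits on C1 and the former H2 sits on C7. So C7-C1 breaks and O2-H2 breaks, while C1-O2 forms and C7-H2 forms. The reacting atoms make a ring of four atoms at the transition state.

What would one expect from the structures alone? The forecaster reasoned that cleaving a strong bond between two trigonal carbons in a four-membered ring should be costly. It thought that conjugation between imine and enamine would strengthen that bond further. The forecaster judged that an electrophilic C1 and a fairly acidic H2 should place the barrier toward the low side of its range for such exchanges. It expected C7-C1 to be markedly stretched. The forecaster pictured H2 in flight between O2 and a strongly basic C7, with O2-H2 clearly lengthened.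

How high is the climb? The saddle point stands at a barrier of 61.5 kcal/mol above the separate reactants. Against that number, the blind forecast of 68.0 kcal/mol for the barrier came out 6.5 kcal/mol too high. Between the two sides the calculation finds a reaction energy of -6.9 kcal/mol. The back reaction has a reverse barrier above the separate products that comes to 68.3 kcal/mol.

What does the four-membered ring look like? The optimised saddle point has C7-H2 at 1.24 Å and C1-O2 at 2.35 Å and O2-H2 at 1.39 Å and C7-C1 at 2.15 Å at the transition state. For the proton's old bond, the forecast of 1.25 Å for O2-H2 came out 0.14 Å too short, which counts as a hit. The forecast of 1.95 Å for C7-C1 came out 0.20 Å too short.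

How do the two forming bonds compare? In bond order, the bond order of C1-O2 at the transition state, 0.19, is smaller than that of C7-H2, 0.57. As shares of change, C7-H2 stands at 61% of its change in bond order at the transition state, and C1-O2 stands at 19% of its change in bond order.

Answer: a barrier of 61.5 kcal/mol above the separate reactants at B3LYP-D3/TZVP; C7-H2 further along than C1-O2 at the transition state.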